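Start with the molecules as drawn. The diene is `FC(F)(F)/[CH:8]=[CH:6]/[CH:4]=[CH2:9]`: C8 carries the trifluoromethyl group, C6 and C4 are the inner carbons, and C9 is a bare methylene end. The dienophile is `O=C[C:2](F)=[CH2:1]`: C2 carries a fluorine and a formyl group, and C1 is a bare methylene end. So each partner has one reacting carbon with groups on it and one with only hydrogens.

Two bonds form, and the partners can line up in two ways. In the ortho mode, C9-C1 and C8-C2 form: `FC(F)(F)/[CH:8]=[CH:6]/[CH:4]=[CH2:9].O=C[C:2](F)=[CH2:1]>>O=C[C@@:2]1(F)[C@H:8](C(F)(F)F)[CH:6]=[CH:4][CH2:9][CH2:1]1`. The carbon with the trifluoromethyl group is then bonded directly to the carbon with the fluorine and the formyl group. In the meta mode, C9-C2 and C8-C1 form: `FC(F)(F)/[CH:8]=[CH:6]/[CH:4]=[CH2:9].O=C[C:2](F)=[CH2:1]>>O=C[C@@:2]1(F)[CH2:9][CH:4]=[CH:6][C@H:8](C(F)(F)F)[CH2:1]1`. There C1 stands between C8 and C2 in the new ring. Either way C4-C6 rises to a double bond, while C9-C4, C6-C8 and C1-C2 each drop to a single bond. Each mode comes in two forms, named by the formyl group: it points towards the diene's two inner carbons in endo and away from them in exo. That makes four paths from the same two molecules.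

The forecaster reasoned that the ortho paths would press two heavily substituted carbons together at C8-C2. The forecaster argued that the meta paths would pair each substituted carbon with a bare end, and that both meta paths would have barriers below both ortho paths. The forecaster expected that a small contact between the formyl group and the diene would tip the meta pair towards endo, and that exo meta would stay close behind. The forecaster thought that an endo formyl group in the ortho pair would lie next to the trifluoromethyl group, and that this would outweigh any such contact. The forecaster judged that exo ortho would have the lower barrier of that pair, and that endo ortho would have the highest barrier of the four.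

Unless the sentence names something else, read every energy as electronic energy at ωB97M-V/def2-TZVP on geometries from B3LYP-D3(BJ)/def2-SVP in the gas phase and every barrier as measured from the separated molecules. On the sequence of the four barriers, the blind forecast that the barriers would rise in the order the endo meta path, the exo meta path, the exo ortho path and the endo ortho path does not hold: in rising order of the barrier in electronic energy above the separated molecules at ωB97M-V/def2-TZVP//B3LYP-D3(BJ)/def2-SVP in the gas phase: the endo ortho path, 17.9 kcal/mol, and the endo meta path, 18.0 kcal/mol, and the exo meta path, 18.0 kcal/mol, about the same; the exo ortho path, 19.3 kcal/mol.

Taking the two endo paths side by side, the barrier in electronic energy above the separated molecules at ωB97M-V/def2-TZVP//B3LYP-D3(BJ)/def2-SVP in the gas phase of the endo meta path and that of the endo ortho path lie 0.1 kcal/mol apart, which counts as about the same. The endo ortho path and the endo meta path lie too close to name a winner. The exo meta path enters the comparison as well: the barrier in electronic energy above the separated molecules at ωB97M-V/def2-TZVP//B3LYP-D3(BJ)/def2-SVP in the gas phase of the endo ortho path and that of the exo meta path lie 0.1 kcal/mol apart, which counts as about the same. Within the ortho pair, the barrier in electronic energy above the separated molecules at ωB97M-V/def2-TZVP//B3LYP-D3(BJ)/def2-SVP in the gas phase of the endo ortho path lies 1.4 kcal/mol below that of the exo ortho path. Across the series the calculation has a range of 1.4 kcal/mol between the lowest and the highest value of the barrier in electronic energy above the separated molecules at ωB97M-V/def2-TZVP//B3LYP-D3(BJ)/def2-SVP in the gas phase in the series.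

Now the transition states themselves, where the reacting atoms form a ring of six atoms. The bond orders are of Wiberg's kind, in the IAO basis, at B3LYP-D3(BJ)/def2-SVP. On the exo ortho path, C9-C1 stands at 48% of its change in bond order at the transition state of the exo ortho path and C8-C2 stands at 21% of its change in bond order. For the endo ortho path the computed structure has C9-C1 stands at 48% of its change in bond order at the transition state of the endo ortho path, and C8-C2 stands at 19% of its change in bond order. The bond C9-C1 joins the two bare methylene ends, and C9-C1 is further along than C8-C2 at the transition state of the endo ortho path. At the transition state of the exo ortho path, C9-C1 is further along than C8-C2.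

The meta paths put the new bonds on other atoms. On the exo meta path, C9-C2 stands at 23% of its change in bond order at the transition state of the exo meta path and C8-C1 stands at 44% of its change in bond order. Then the endo meta path, where C9-C2 stands at 22% of its change in bond order at the transition state of the endo meta path and C8-C1 stands at 44% of its change in bond order. The bond C8-C1 joins the carbon with the trifluoromethyl group to a bare methylene end, and at the transition state of the exo meta path, C8-C1 is further along than C9-C2. At the transition state of the endo meta path, C8-C1 is further along than C9-C2.

How far along are these structures overall? The transition state is early in all four paths. And how even are the two new bonds at the saddle point? In rising order of the synchronicity at the transition state: the endo ortho path, 0.56, and the exo ortho path, 0.60, about the same; the endo meta path, 0.67, and the exo meta path, 0.69, about the same.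

For the products, in rising order of the reaction energy in electronic energy between the separate, relaxed molecules of the two sides at ωB97M-V/def2-TZVP//B3LYP-D3(BJ)/def2-SVP in the gas phase: the endo meta path, -50.7 kcal/mol; the exo meta path, -49.6 kcal/mol; the exo ortho path, -48.0 kcal/mol; the endo ortho path, -45.8 kcal/mol.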